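The 3-nitrophenyl member: `C/[N:8]=[C:1](\c1cccc([N+](=O)[O-])c1)[N:2]=[N+:4]=[N-:9]>>C[n:8]1[c:1](-c2cccc([N+](=O)[O-])c2)[n:2][n:4][n:9]1`. The tert-butyl member: `CC(C)(C)/[C:1](=[N:8]\C)[N:2]=[N+:4]=[N-:9]>>CC(C)(C)[c:1]1[n:8](C)[n:9][n:4][n:2]1`.

The two reactions drawn here belong to one class: read from left to right, each is an azide-tetrazole ring closure.

Only the group on C1 differs between the 3-nitrophenyl member and the tert-butyl member. In the 3-nitrophenyl member, C1 carries a benzene ring with a nitro group meta to the bond to C1. In the tert-butyl member, C1 carries a quaternary carbon with three methyl groups. The rest of the two drawings is identical. Each reactant is an imidoyl azide. C1 has a double bond to N8, and N8 carries a methyl group. C1 also carries the azide chain, with N2 bonded to C1, N4 in the middle and N9 at the open end. N4 bears the formal positive charge of the chain and N9 the formal negative one.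

In both members N8-N9 forms and closes the ring. No bond breaks as drawn. C1-N2 gains double-bond character. N8-C1, drawn double in the reactant, is a ring bond in the product. C1 is no end of the new bond. The varied group sits on C1, right next to N8, and both of the bonds from C1 to nitrogen are bonds of the new ring.

Each product is a tetrazole, a five-membered ring of four nitrogens and one carbon. The formal charges of the azide chain are gone. The methyl group stays on a ring nitrogen, and the varied group stays on the ring carbon.

All barriers here are electronic energies from one level, B3LYP-D3(BJ)/def2-SVP; both members' barriers are counted from the reactant at its lowest located minimum; which barrier is the lower is said only for gaps over 1.0 kcal/mol; the geometries come from the gas phase for both media.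

The barriers in the gas phase are 13.0 kcal/mol for the 3-nitrophenyl member and 11.7 kcal/mol for the tert-butyl member; between the two lies a gap of 1.3 kcal/mol, the tert-butyl member being the lower.

In a conductor-like polarizable continuum model of acetonitrile the barrier is 12.7 kcal/mol for the 3-nitrophenyl member and 10.9 kcal/mol for the tert-butyl member: the tert-butyl member has the lower barrier, by 1.8 kcal/mol.

Set against the gas phase, the conductor-like model of acetonitrile moves the 3-nitrophenyl member's barrier by -0.3 kcal/mol and the tert-butyl member's by -0.8 kcal/mol; taken as the tert-butyl member's barrier less the 3-nitrophenyl member's, the gap is -1.3 kcal/mol in the gas phase and -1.8 kcal/mol in the conductor-like model of acetonitrile, a move of 0.5 kcal/mol.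

Among 424 counted pairs that 368 reactions of the class form, barriers move by 1.0 kcal/mol in the median, gaps by 0.3 kcal/mol, each taken without its sign; in eight of ten pairs the gap moves by 0.5 kcal/mol at most; 82 of the pairs have a gap that is called in the gas phase: in the conductor-like model of acetonitrile the order is kept in 59 of these, turned round in none and too close to call in 23; this pair is among those counted.

As for a further pair of this class, the gap in the gas phase carries over to the conductor-like model of acetonitrile as it is, within 0.5 kcal/mol in eight cases of ten; a barrier by itself moves by 1.0 kcal/mol in the median, at least twice as far as a gap (0.3 kcal/mol); how true the continuum model is lies outside these numbers.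

This pair's gap moves by 0.5 kcal/mol, within the allowance of 0.5 kcal/mol; the tert-butyl member has the lower barrier in the gas phase and in the conductor-like model of acetonitrile alike: the order holds.

How often such an estimate holds was counted on some computed cases of the class; for further cases it may hold less often.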